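At the reactant end of the path, before any bond has started to change, the reaction stands as drawn: `COC/[CH:4]=[CH:1]/[CH2:8][SiH3:7]>>COC[C@H:4]([CH:1]=[CH2:8])[SiH3:7]`. As drawn, from left to right, this step is a 1,3-silyl shift of an allylsilane.

Take the reactant atom by atom, as `COC/[CH:4]=[CH:1]/[CH2:8][SiH3:7]`. Its chain starts at a methoxy group and passes through a methylene carbon to C4, then on to C1 and C8, and it ends at the silicon atom Si7. C4 and C1 are joined by a double bond, drawn trans, and each of the two carries one hydrogen. C8 is a saturated methylene carbon, bonded to C1 and Si7. Si7 carries three hydrogens, and C8 is its only carbon neighbour. The reactant as drawn has no stereocentre.

The product, `COC[C@H:4]([CH:1]=[CH2:8])[SiH3:7]`, is an isomer of the reactant, with the same chain of atoms rearranged around its silicon. Si7 now stands on C4, and it still carries its three hydrogens. C1 and C8 form a vinyl group that ends in a methylene carbon, and this group is attached to C4. C4 holds four different groups: a hydrogen, the silyl group, the vinyl group and the methoxymethyl group. It is a stereocentre, and one configuration of it is drawn.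

Four atoms take part in the change, and the list of changes is short. Si7-C4 forms. Si7-C8 breaks. C8-C1 rises to a double bond, and C1-C4 drops to a single bond. One bond to silicon is thus made and one is lost, while the double bond moves along the three-carbon unit.

The substitution at the reacting atoms is uneven as drawn. C4 bears the methoxymethyl group on both sides of the reaction, so the oxygen stands two bonds from C4. The methylene carbon of that group and the methoxy group appear in none of the changing bonds. C1 carries a single hydrogen on both sides of the reaction, and C8 carries two hydrogens on both sides. The silyl group therefore travels from a carbon with no carbon substituent other than C1 to a carbon that bears a substituent.

At B3LYP-D3(BJ)/def2-SVP in the gas phase: electronic energies, counted from the minimum at the reactant end of the path; a bond's progress is the share made of its change in Wiberg bond order between the path's two ends. The step has a barrier of 49.2 kcal/mol and a reaction energy of +0.9 kcal/mol. The saddle point in numbers: Si7-C4 2.31 Å (bond order 0.26) and Si7-C8 2.30 Å (bond order 0.27). On the mean the two forming and breaking bonds have come 50% of their way at the saddle point; the 45 steps of its class computed alike show a median of 52%, eight of ten between 50% and 54%: this step lies at the lower edge of that span, within a point of its end. Of these steps the half with a reaction energy of +4.2 kcal/mol or under has its saddle points at a median of 51%, the other half at 53%: in this class the bonds have come less far at the saddle points of the less uphill steps; this step is of the less uphill half. Beside two other classes computed alike, from the most downhill on, each with its median reaction energy and the median of how far the bonds have come at its saddle points: 258 steps of the kind a 1,3-dipolar cycloaddition of an azomethine ylide to an alkene: -43.0 kcal/mol, 27%; 39 steps of the kind a 1,3-dipolar cycloaddition of a nitrone to an imine: -12.6 kcal/mol, 44%; this step's own class, 45 steps: +4.2 kcal/mol, 52%. In 0 of every 100 steps of this step's class the bond that stands in Si7-C4's place is further along at the saddle point than the one in Si7-C8's, in 100 the other way round; in 0 the two are level or no call can be made; in this step Si7-C8 is the further along. On a next step of this step's class allow for 2 points to either side of the class's median: eight of ten or more of its steps lie within that; less far the less uphill that next step is.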